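The ring of atoms in which the bonds change has five members, and the reaction as drawn shows them: `[CH:1]#[N+:3][O-:7].CC[C:5](C)=[S:9]>>CC[C@@:5]1(C)[O:7][N:3]=[CH:1][S:9]1`. As drawn, from left to right, this step is a 1,3-dipolar cycloaddition of a nitrile oxide to a thiocarbonyl group. On the left stand two molecules. The first is a nitrile oxide in which C1 carries one hydrogen and a triple bond to N3, with a formal plus charge on N3 and a formal minus charge on O7. The second is a thioketone in which C5 carries a methyl group, an ethyl group and a double bond to S9. On the right stands one molecule, a neutral five-membered ring of oxygen, nitrogen, sulfur and two carbons. Two bonds form: C1-S9 joins the nitrile carbon to sulfur, and O7-C5 joins the oxide oxygen to the thiocarbonyl carbon. S9-C5 drops to a single bond. C1-N3, drawn triple on the left, is drawn double on the right. The formal charges on N3 and O7 are gone in the product. C5 now bears four different groups, and the product is drawn as one mirror-image form at that centre. Energies, geometries and harmonic frequencies alike come from B3LYP-D3(BJ)/def2-SVP, gas phase; in this class two molecules become one; the two reaction energies told here are taken between the separate, relaxed molecules of the two sides, as the product side's energy less the reactant side's. A correction of +4.1 kcal/mol leads from this step's reaction energy of -42.2 kcal/mol in electronic energy to -38.1 kcal/mol with zero-point energy. Joining two molecules into one turns part of their free motion into vibrations; each vibration holds zero-point energy even at absolute zero, and the product side carries more of that energy. Over all 22,029 computed steps in which two molecules become one, whatever their class, none larger than 28 non-hydrogen atoms, the correction has a median of +4.5 kcal/mol, and four in five lie between +3.4 kcal/mol and +5.6 kcal/mol; for a step whose class is not counted, that gives: electronic reaction energy plus 4.5 kcal/mol, margin 1.1 kcal/mol. That count is mostly of cycloadditions, though, and a whole class of any kind can lie outside its margin. Among 71 counted steps of this class the median correction is +3.1 kcal/mol; +2.5 kcal/mol to +4.1 kcal/mol holds four in five; this step lies at the upper end of that range. The finer rule puts the reaction energy with zero-point energy of a further step of the class at its electronic reaction energy plus 3.1 kcal/mol, margin 1.0 kcal/mol, that range's farthest reach from its median; neither margin says how accurate a reaction energy is at this level: each measures the spread of the correction. Worked on this step, the rule by the count of molecules gives -37.7 kcal/mol; computed: -38.1 kcal/mol; 0.4 kcal/mol apart, inside the count's margin of 1.1 kcal/mol. The class's rule, worked likewise: -42.2 kcal/mol plus 3.1 kcal/mol gives -39.1 kcal/mol, 1.0 kcal/mol from the computed -38.1 kcal/mol, inside the class's margin of 1.0 kcal/mol; of the two the rule by the count of molecules lands nearer.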